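`C[c:2]1oc(=O)[cH:5][cH:9][cH:4]1.CS[C:1]#[CH:8]>>CS[C:1]1=[CH:8][C@:2]2(C)OC(=O)[C@H:5]1[CH:9]=[CH:4]2`

`O=c1o[c:2](C(F)(F)F)[cH:4][cH:9][cH:5]1.CS[C:1]#[CH:8]>>CS[C:1]1=[CH:8][C@@:2]2(C(F)(F)F)OC(=O)[C@@H:5]1[CH:9]=[CH:4]2`

The two reactions shown share their class: either one, taken from left to right as drawn, is a Diels-Alder reaction of a 2-pyrone with an alkyne.

Both the methyl member and the trifluoromethyl member take the same alkyne on the left-hand side, with a methylthio group on C1 and a hydrogen on C8. Its partner in each is a six-membered pyrone ring: C2 is bonded to the ring oxygen and to C4, the ring continues through C9 to C5, and C5 is bonded to the carbonyl carbon attached to the ring oxygen. The right-hand side of each reaction holds one bicyclic lactone. Two bonds form, C5-C1 and C2-C8. They close a new six-membered carbon ring of C1, C8, C2, C4, C9 and C5, and the ester unit of the former pyrone bridges C2 and C5. The C1-C8 triple bond of the alkyne is a double bond in the product. C5-C9 drops to a single bond, as does C4-C2, and C9-C4 rises to a double bond. No bond breaks. The one group that is changed is the group on C2: a methyl group in the methyl member, a trifluoromethyl group in the trifluoromethyl member. On the left-hand side it sits directly on C2, an atom whose bonds change, between the ring oxygen and C4. On the right-hand side it sits on the same atom, which is then a bridgehead bonded to the ring oxygen, C4 and C8.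

A difference of 1.0 kcal/mol or less is too close to call; above that, the lower reaction energy is the more negative or less positive one; at neither level is a structure relaxed again: reactants and products stand as optimised at B3LYP-D3(BJ)/def2-SVP; what is compared throughout is the electronic reaction energy in the gas phase; right-hand side less left-hand side, taken between the separate, relaxed molecules of the two sides: that is either member's reaction energy.

The reaction energies at B3LYP-D3(BJ)/def2-SVP are -38.2 kcal/mol (the methyl member) and -42.7 kcal/mol (the trifluoromethyl member): a difference of 4.5 kcal/mol, and the trifluoromethyl member lies lower.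

The methyl member's reaction energy at ωB97M-V/def2-TZVP amounts to -40.2 kcal/mol, the trifluoromethyl member's to -44.8 kcal/mol, so that the trifluoromethyl member lies 4.6 kcal/mol lower.

Subtracting the methyl member's reaction energy from the trifluoromethyl member's gives the energy of a formal exchange: the trifluoromethyl member's reaction forwards, the methyl member's backwards.

The shifts from B3LYP-D3(BJ)/def2-SVP to ωB97M-V/def2-TZVP are -2.0 kcal/mol (the methyl member) and -2.1 kcal/mol (the trifluoromethyl member); with its sign, the difference is -4.5 kcal/mol before and -4.6 kcal/mol after the change, 0.1 kcal/mol apart.

The count for this class covers 533 pairs built from 315 reactions: one reaction energy shifts by 1.9 kcal/mol and a pair's difference by 0.4 kcal/mol (median sizes); in eight pairs out of ten the difference changes by 0.9 kcal/mol at most; ranking is possible at B3LYP-D3(BJ)/def2-SVP for 414 pairs: at ωB97M-V/def2-TZVP the ranking comes out the same in 391, opposite in none, too close to call in 23; this pair was itself counted.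

Given a further pair from this class, estimate the difference at ωB97M-V/def2-TZVP by the one at B3LYP-D3(BJ)/def2-SVP; eight times out of ten the two lie within 0.9 kcal/mol; in 391 of the 414 ranked pairs the lower member stays the same; the 0.4 kcal/mol of a difference compares with 1.9 kcal/mol for a reaction energy on its own: at least double; what is measured is the change of level, not the error of either level.

This pair's own difference changes by 0.1 kcal/mol between the two settings, within the rule's 0.9 kcal/mol; at B3LYP-D3(BJ)/def2-SVP as at ωB97M-V/def2-TZVP, the lower reaction energy belongs to the trifluoromethyl member.

How often such an estimate holds was counted on some computed cases of the class; for further cases it may hold less often.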